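`CC(=O)OC[C@:2]1([O:1]C)[N:8]=[N:5]1`

The bonds to be made and broken lie among C2, N5 and N8 in `CC(=O)OC[C@:2]1([O:1]C)[N:8]=[N:5]1>>CC(=O)OC[C:2][O:1]C.[N:8]#[N:5]`. As drawn, from left to right, this step is a loss of dinitrogen from a diazirine to a carbene. The reactant `C[O:1][C:2]1(COC(C)=O)[N:8]=[N:5]1` is built on a three-membered ring of C2, N5 and N8, with a double bond between the two nitrogens and a single bond from each nitrogen to C2. C2 is the one carbon of that ring, and it bears two substituents outside the ring. One is the methoxy group, attached through O1. The other is an acetoxymethyl chain: a methylene carbon joins C2 to the single-bonded oxygen of the ester group, and the carbonyl carbon of that ester group carries a methyl group. Neither nitrogen carries a substituent; N5 and N8 are each bonded to C2 and to one another. The changes as drawn lie in the ring, and the ester group and both methyl groups carry over untouched. C2-N8 breaks and C2-N5 breaks in the same step, which opens the ring at both of its bonds to carbon. N8-N5 rises to a triple bond. N5 and N8 leave as a separate molecule, dinitrogen, `N#N`. The organic product `C[O:1][C:2]COC(C)=O` is new at C2, which now has just two neighbours, O1 and the methylene carbon, and is the carbene centre. Barriers from the reactant at its lowest located minimum, in electronic energy, in the gas phase, on geometries optimised at B3LYP-D3(BJ)/def2-SVP. From B3LYP/def2-SVP to B3LYP-D3(BJ)/def2-SVP this step's barrier goes from 26.8 kcal/mol to 26.3 kcal/mol: by -0.5 kcal/mol. That move has a median of -0.2 kcal/mol in its class (56 steps computed alike) and runs from -0.9 kcal/mol to +0.7 kcal/mol in eight of ten: this step lies inside that span. The class's median move, -0.2 kcal/mol, is small: what counts on a next step of this class computed alike is the allowance: the barrier at B3LYP/def2-SVP with the median added came within 0.9 kcal/mol of the barrier at B3LYP-D3(BJ)/def2-SVP in eight of ten or more of these steps. For this step the sum is 26.6 kcal/mol and the barrier at B3LYP-D3(BJ)/def2-SVP 26.3 kcal/mol: 0.3 kcal/mol apart, within the allowance; with nothing added the two barriers lie 0.5 kcal/mol apart; this step is one of the 56 steps counted.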